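`FC(F)(F)/[CH:5]=[CH:2]/[CH:6]=[CH:4]/CCCC[CH:7]=[CH2:9]`

The question is what "the barrier" of this one saddle point means, given that several correct numbers can be quoted for it.

The trifluoromethyl group sits on C5, one end of the conjugated chain C5-C2-C6-C4. The inner atoms C2 and C6 carry only hydrogen. The other end, C4, bears a tether of four methylene groups, and that tether runs to C7, which is doubly bonded to the methylene end C9. The step as drawn is `FC(F)(F)/[CH:5]=[CH:2]/[CH:6]=[CH:4]/CCCC[CH:7]=[CH2:9]>>FC(F)(F)[C@@H:5]1[CH2:9][C@H:7]2CCCC[C@@H:4]2[CH:6]=[CH:2]1`. The step drawn here, read from left to right, is an intramolecular Diels-Alder reaction.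

Reading the two sides against each other, two bonds form, C4-C7 and C5-C9. C2-C5, C4-C6 and C7-C9 each drops to a single bond, and C6-C2 rises to a double bond. The tether ends up in a six-membered ring fused to the new six-membered ring. The saddle point has a trans ring fusion.

Three questions remain open. From which point is the climb to that saddle point counted? What do different levels of theory give on the same geometries? Where does the step lead in energy?

A number needs a convention, and for this step what follows is electronic energy at ωB97M-V/def2-TZVP on geometries from B3LYP-D3(BJ)/def2-SVP in the gas phase, with each barrier counted from the reactant at its lowest located minimum, wherever nothing else is named. The calculation gives a barrier of 25.2 kcal/mol above the reactant at its lowest located minimum, in electronic energy at ωB97M-V/def2-TZVP//B3LYP-D3(BJ)/def2-SVP in the gas phase.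

The starting point comes next. The path itself begins at a minimum of the reactant, and that minimum is a starting point of its own. From there, the same saddle point has a barrier of 20.8 kcal/mol above the minimum at the reactant end of the path, in electronic energy at ωB97M-V/def2-TZVP//B3LYP-D3(BJ)/def2-SVP in the gas phase.

Now the level of theory, with the structures held as they are. On the geometries optimised at B3LYP-D3(BJ)/def2-SVP, the saddle point's and those of the minima on both sides, the barrier in electronic energy above the reactant at its lowest located minimum in the gas phase comes to 18.9 kcal/mol at B3LYP-D3(BJ)/def2-SVP, 21.3 kcal/mol at M06-2X/6-31G(d), 26.6 kcal/mol at ωB97X-D/def2-TZVP and 25.2 kcal/mol at ωB97M-V/def2-TZVP. Two of these values can also be put as shifts against the level that supplied the geometries. In electronic energy in the gas phase, the change from B3LYP-D3(BJ)/def2-SVP to M06-2X/6-31G(d)//B3LYP-D3(BJ)/def2-SVP raises the barrier, counted from the reactant at its lowest located minimum, by 2.4 kcal/mol. Likewise, in electronic energy in the gas phase, the change from B3LYP-D3(BJ)/def2-SVP to ωB97X-D/def2-TZVP//B3LYP-D3(BJ)/def2-SVP raises the barrier, counted from the reactant at its lowest located minimum, by 7.7 kcal/mol.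

That leaves the far end of the path, the product `FC(F)(F)[C@H]1C=C[C@H]2CCCC[C@@H]2C1`. The step has a reaction energy of -46.9 kcal/mol between the minima at the two ends of the path, in electronic energy at B3LYP-D3(BJ)/def2-SVP in the gas phase. It also has a reaction energy of -49.7 kcal/mol between the minima at the two ends of the path, in electronic energy at ωB97M-V/def2-TZVP//B3LYP-D3(BJ)/def2-SVP in the gas phase.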